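Two bonds have to be made in `FC(F)(F)c1ccc([N:9]=[N+:3]=[N-:2])cc1.N#CC[CH:6]=[CH2:1]>>N#CC[C@H:6]1[N:2]=[N:3][N:9](c2ccc(C(F)(F)F)cc2)[CH2:1]1`: N9-C1 and N2-C6 are the new bonds. Nothing comes off either molecule, so no bond breaks outright. C1-C6, the double bond of the alkene, drops to a single bond, and N9-N3, drawn double in the azide, drops to a single bond as well. N2-N3 is drawn double on both sides of the arrow. The azide as drawn carries a formal plus on N3 and a formal minus on N2, and the product carries no formal charge. N9 is the nitrogen that holds the aryl ring, N2 is the terminal nitrogen, and N3 stands between them. On the alkene, C1 is the methylene end and C6 is the inner carbon, the one that bears the cyanomethyl arm. The azide can meet the alkene two ways round, and this step is the one that puts the aryl-bearing nitrogen on the methylene end. The product is a five-membered ring, running C6, N2, N3, N9, C1 and back to C6, with N2-N3 as its one double bond. C6 bears four different groups in the product: hydrogen, the cyanomethyl arm, N2 and C1. It is a new stereocentre, and the drawing shows one hand of it. The cyano group and the trifluoromethyl group stand outside the ring and take part in none of the changing bonds. All of this is one step, and at its saddle point the reacting atoms form a ring of five. How high is that saddle point?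

Each number in a solvent rests on single points at the gas-phase geometries, in electronic energy at B3LYP-D3(BJ)/def2-SVP, and is set against the gas phase; the barrier is counted from the complex of the two partners; up to 0.5 kcal/mol counts as about the same. The calculation finds a barrier of 19.6 kcal/mol in the gas phase. The atoms involved are C1 and C6 from the alkene and N2, N3 and N9 from the azide. With the conductor-like model, acetonitrile lowers the barrier by 0.7 kcal/mol; toluene lowers it by 0.3 kcal/mol: the second counts as about the same as in the gas phase. The aryl ring on N9 carries the trifluoromethyl group para to that nitrogen. With SMD, acetonitrile lowers the barrier by 1.6 kcal/mol; toluene lowers it by 1.1 kcal/mol. The cyano group is joined to C6 through one methylene carbon. For acetonitrile SMD leaves the barrier 0.9 kcal/mol below the conductor-like model's, the larger of the two gaps between the models. Charges are IAO charges. The labelled atoms are C1 and C6 of the alkene and N2, N3 and N9 of the azide: at them N9-C1 and N2-C6 form, C1-C6 drops to a single bond, N9-N3 drops to a single bond, and N2-N3 stands double in the drawing on both sides. Signs aside, the labelled atoms bear 0.26 e less charge at the transition state than at the reactant end of the path. Of every 100 steps computed alike whose labelled atoms bear over 0.10 e less charge, signs aside, at the transition state, acetonitrile in the conductor-like model lowers the barrier in 31, leaves it about the same in 36 and raises it in 33: this step is one of the 31 with the lower barrier; in SMD acetonitrile lowers this step's barrier.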